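What can be read off the drawing without trusting anything else? In `O=[C:4]=[CH:8]F`, C8 carries a fluorine and a hydrogen and is doubly bonded to C4, which in turn is doubly bonded to its oxygen. In `COC(=O)OC[CH:2]=[O:3]`, C2 is an aldehyde carbon double-bonded to O3, and next to it stands a methylene group that leads on to a methyl carbonate. The product `COC(=O)OC[C@H:2]1[O:3][C:4](=O)[C@H:8]1F` holds a four-membered ring with one oxygen in it. What has to change to get there? C8-C2 forms and C4-O3 forms, while C8-C4 drops to a single bond and C2-O3 drops to a single bond.

What would that cost? From these structures one would expect the distortion of both partners and the weak nucleophilicity of the aldehyde oxygen to cost energy. The forecaster reasoned that the fluorine on C8 should make C4 more electrophilic and lower the barrier somewhat. The carbonate side chain was thought to have a small and slightly unfavourable effect. The forecaster expected the ring to cost energy and the two new sigma bonds to repay that cost with energy to spare.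

Any height needs a convention before it means anything: unless something else is named, an energy here is an electronic energy at ωB97M-V/def2-TZVP on geometries from B3LYP-D3(BJ)/def2-SVP in the gas phase, and a barrier is counted from the separated molecules. The calculation gives a barrier of 13.7 kcal/mol in electronic energy above the separated molecules at ωB97M-V/def2-TZVP//B3LYP-D3(BJ)/def2-SVP in the gas phase. The blind forecast of 29.0 kcal/mol for the barrier in electronic energy above the separated molecules at ωB97M-V/def2-TZVP//B3LYP-D3(BJ)/def2-SVP in the gas phase was 15.3 kcal/mol too high. And what of the whole step, from one end to the other? Computed between its two ends, the step has a reaction energy in electronic energy between the separate, relaxed molecules of the two sides at ωB97M-V/def2-TZVP//B3LYP-D3(BJ)/def2-SVP in the gas phase that comes to -45.6 kcal/mol. For this quantity, the blind forecast of -30.0 kcal/mol for the reaction energy in electronic energy between the separate, relaxed molecules of the two sides at ωB97M-V/def2-TZVP//B3LYP-D3(BJ)/def2-SVP in the gas phase was 15.6 kcal/mol too high.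

Now the sceptic's question: from where should the count start? A second starting point yields a barrier of 19.3 kcal/mol in electronic energy above the complex of the two partners at ωB97M-V/def2-TZVP//B3LYP-D3(BJ)/def2-SVP in the gas phase. How far apart do the two zeros lie? Counted from the complex of the two partners the barrier in electronic energy at B3LYP-D3(BJ)/def2-SVP in the gas phase is 7.9 kcal/mol higher than counted from the separated molecules. Keep basis-set superposition in mind: with a double-zeta basis, partners that sit close use each other's basis functions, so the complex and the saddle point both come out a few kcal/mol too low relative to the separated molecules.

Next, how much hangs on the method? Keep the geometries and change the method alone. On the geometries optimised at B3LYP-D3(BJ)/def2-SVP, the saddle point's and those of the minima on both sides, the barrier in electronic energy above the separated molecules in the gas phase comes to 9.7 kcal/mol at B3LYP-D3(BJ)/def2-SVP, 13.8 kcal/mol at B3LYP/6-31G(d), 8.2 kcal/mol at B3LYP-D3(BJ)/6-31G(d) and 13.7 kcal/mol at ωB97M-V/def2-TZVP. Two of these entries ask for a direct comparison with the geometry's own method. In electronic energy in the gas phase, the change from B3LYP-D3(BJ)/def2-SVP to B3LYP/6-31G(d)//B3LYP-D3(BJ)/def2-SVP raises the barrier, counted from the separated molecules, by 4.1 kcal/mol. In electronic energy in the gas phase, the change from B3LYP-D3(BJ)/def2-SVP to B3LYP-D3(BJ)/6-31G(d)//B3LYP-D3(BJ)/def2-SVP lowers the barrier, counted from the separated molecules, by 1.5 kcal/mol.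

One thing remains to be checked: what does a surrounding continuum do to the count? Going from the gas phase to a conductor-like polarizable continuum model of acetonitrile at B3LYP-D3(BJ)/def2-SVP, in electronic energy, raises the barrier, counted from the separated molecules, by 1.5 kcal/mol. Going from the gas phase to the SMD (solvation model based on density) continuum model of acetonitrile at B3LYP-D3(BJ)/def2-SVP, in electronic energy, moves the barrier, counted from the separated molecules, by 0.8 kcal/mol, which counts as about the same. Going from the gas phase to a conductor-like polarizable continuum model of toluene at B3LYP-D3(BJ)/def2-SVP, in electronic energy, moves the barrier, counted from the separated molecules, by 0.9 kcal/mol, which counts as about the same. Going from the gas phase to the SMD (solvation model based on density) continuum model of toluene at B3LYP-D3(BJ)/def2-SVP, in electronic energy, moves the barrier, counted from the separated molecules, by 0.5 kcal/mol, which counts as about the same.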